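`[H]/N=[C:6](/C)[CH:3](C)[C:7](C)=[O:2]`

C3 carries one hydrogen and one methyl group and stands between two carbons: C6, an imine carbon with a methyl group and a nitrogen that bears one hydrogen, and C7, a ketone carbon with a methyl group and the carbonyl oxygen O2. The step as drawn: `[H]/N=[C:6](/C)[CH:3](C)[C:7](C)=[O:2]>>[H]/N=[C:6](/C)[O:2]/[C:7](C)=[CH:3]\C`. By its class are meant the steps of two public data sets, computed anew, that share its pattern of bonds formed, broken and changed in order between the same elements.

The reactant is an open chain, one neutral molecule with the imine on one side of C3 and the ketone on the other, and it reacts alone. The product is an isomer of it, also neutral and also open-chain. Neither drawn structure has a ring. Four bonds change, and all of them lie among C3, C6, C7 and O2. C3 and O2 are both attached to C7, and C6 passes from the one to the other. C3-C6 breaks. C6-O2 forms. C3-C7 rises to a double bond, and C7-O2 drops to a single bond. At the saddle point C3, C6, C7 and O2 form a ring of four atoms. No hydrogen changes place in the drawn structures: the hydrogen on C3 stays there, and so does the one on nitrogen. The methyl groups stay on their carbons as well, and C6 keeps its imine nitrogen. What is new in the product is an imidate with an alkene on its oxygen: O2 bridges C6 and C7, and the new carbon-carbon double bond joins C7, bearing a methyl group, to C3, bearing a methyl group and a hydrogen.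

Gas phase, electronic energies, barriers from the minimum at the reactant end of the path; the geometries come from B3LYP-D3(BJ)/def2-SVP. From M06-2X/def2-TZVP to ωB97M-V/def2-TZVP this step's barrier goes from 74.3 kcal/mol to 75.9 kcal/mol: by +1.6 kcal/mol. Of its class 241 steps are computed alike: for them that move has a median of -0.4 kcal/mol, and eight of ten lie between -1.3 kcal/mol and +0.7 kcal/mol: this step lies over the upper end of that span. The class's median move, -0.4 kcal/mol, is small: what counts on a next step of this class computed alike is the allowance: the barrier at M06-2X/def2-TZVP with the median added came within 1.1 kcal/mol of the barrier at ωB97M-V/def2-TZVP in eight of ten or more of these steps. For this step the sum did not come within the allowance: 73.9 kcal/mol, 2.0 kcal/mol from its barrier at ωB97M-V/def2-TZVP; taken as it is, the barrier at M06-2X/def2-TZVP misses that at ωB97M-V/def2-TZVP by 1.6 kcal/mol; this step is itself among the 241 steps counted.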